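Start with what sits around the reacting atoms in `C=[C:6](/[N:8]=[CH:5]/N)[O:3]O`. C6 is a vinylic carbon: it carries a terminal methylene group by a double bond, the hydroperoxy group through O3, and the nitrogen N8. N8 is doubly bonded to C5, and C5 bears one hydrogen and an amino group. In the product `C=[C:6]=[N:8][C@H:5](N)[O:3]O` the hydroperoxy group has moved. C5-O3 forms and C6-O3 breaks. As drawn, C5-N8 drops to a single bond and C6-N8 rises to a double bond, so C6 ends up as the middle carbon of a cumulated carbon-carbon-nitrogen unit, and C5 ends up saturated, holding the amino group, the hydroperoxy group and a hydrogen. At the transition state the reacting atoms O3, C6, N8 and C5 form a ring of four atoms.

What would one expect from the drawings alone? The forecaster reasoned that a single bond breaking and a single bond forming should need only a single pass, with O3 bridging the two carbons and no intermediate on the way. It thought that a shift through so small a ring would be costly if purely covalent. The forecaster argued that the hydroperoxy group could leave C6 as a fair leaving group, and that the cation left behind would be spread over C6, N8 and C5 and helped by the amino group on C5. From this the forecaster concluded that the loosening at C6 would come ahead of the new contact at C5. The forecaster judged the product, with its cumulated unit, to be the poorer of the two structures in energy, and it reasoned that the transition state should therefore sit close to the product end. The forecaster expected the cation stabilisation to trim the barrier, and it thought that the absence of any solvent would limit that help.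

Now follow the oxygen along the computed path. Two conventions apply: what follows is electronic energy at B3LYP-D3(BJ)/def2-SVP in the gas phase wherever nothing else is named, with each barrier counted from the minimum at the reactant end of the path, and bond orders are Wiberg bond orders in the IAO basis and charges are IAO charges.

The place to look is O3 and its distance to each of the two carbons. 23% into the stretch of the path in which the bonds change, the electronic energy at B3LYP-D3(BJ)/def2-SVP in the gas phase stands at 39.4 kcal/mol above the minimum at the reactant end of the path; C5-O3 is 2.01 Å long (bond order 0.19), C6-O3 is 1.54 Å long (0.82).

The top of the path is next. The calculation finds a barrier in electronic energy above the minimum at the reactant end of the path at B3LYP-D3(BJ)/def2-SVP in the gas phase that comes to 51.2 kcal/mol. A second method on the same geometries gives a barrier in electronic energy above the minimum at the reactant end of the path at ωB97M-V/def2-TZVP//B3LYP-D3(BJ)/def2-SVP in the gas phase that comes to 50.1 kcal/mol. Regarding the height, the blind forecast of 35.0 kcal/mol for the barrier in electronic energy above the minimum at the reactant end of the path at B3LYP-D3(BJ)/def2-SVP in the gas phase was 16.2 kcal/mol too low. As to where the top lies, the blind forecast that the transition state would be late does not hold: judged by how far the bond changes have come, the transition state is central.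

Beyond the top, keep watching the same two contacts of O3. 75% into the stretch of the path in which the bonds change, the electronic energy at B3LYP-D3(BJ)/def2-SVP in the gas phase stands at 43.7 kcal/mol above the minimum at the reactant end of the path; C5-O3 is 1.67 Å long (bond order 0.68), C6-O3 is 2.08 Å long (0.15).

Do the two bonds to oxygen change one by one? On the sequence: the blind forecast that C6-O3 would change before C5-O3 along the path stays open: the calculation does not settle it. The forecast that the path would run in one stage holds: the path runs in one stage.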